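Question: how does the methoxy group of `CO/C=N\C(C)C=O` pass from the imidate carbon to the aldehyde carbon as the ring of `COC1OC=NC1C` closes, and how near did a forecast made from the structures alone come to the calculation?

The forecaster could see the two drawn structures, the list of bonds that change, and the level and medium that were asked about. It could see no energy, no length and no bond order. The labelled reaction is `CC(/N=[CH:9]\[O:7]C)[CH:5]=[O:1]>>CC1N=[CH:9][O:1][CH:5]1[O:7]C`. From the drawing alone the bookkeeping is plain. The aldehyde oxygen O1 attaches to the imidate carbon C9, so C9-O1 forms. The methoxy oxygen O7 leaves C9, so C9-O7 breaks. The same oxygen attaches to the aldehyde carbon C5, so C5-O7 forms. The carbonyl bond C5-O1 drops to a single bond. The product is a five-membered ring that keeps the carbon-nitrogen double bond and carries the methoxy group on C5.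

The forecaster reasoned that O7 would have to bridge C5 and C9 while O1 closes onto C9. It pictured the four atoms C5, O7, C9 and O1 in a tight four-centre arrangement, and it thought that the orbitals would be poorly aligned there. The forecaster concluded that the barrier should be high. It argued that the nitrogen lone pair could steady positive character growing at C9, and that O1 would become a stronger nucleophile as C5 accepts O7. This push and pull was expected to take something off the cost, although the forecaster thought that the lack of a solvent would keep the path demanding. The forecaster reasoned that C9-O1 and C9-O7 are bonds of one type, each joining an oxygen to the same carbon. It expected both to be stretched to much the same length at the saddle point, with the breaking bond the slightly longer of the two. The position of the saddle point on the way from reactant to product was guessed to be central.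

Now the calculation, beginning with the geometry. At the saddle point the reacting atoms form a ring of four atoms, and the vibrational analysis shows a single imaginary frequency of 482i cm-1. The departing methoxy oxygen starts with C9-O7 measuring 1.35 Å at the reactant end of the path. The optimised saddle point has C9-O7 measuring 1.93 Å at the transition state. For this breaking bond, the forecast of 2.00 Å for C9-O7 was 0.07 Å too long, which counts as a hit. The ring-closing contact comes next, with C9-O1 measuring 2.21 Å. The forecast of 1.92 Å for C9-O1 was 0.29 Å too short. The third bond of the set appears with C5-O7 measuring 1.64 Å.

How far has each bond come? A word on definitions: bond orders are Wiberg bond orders in the IAO basis and charges are IAO charges, at B3LYP-D3(BJ)/def2-SVP. By that count, C9-O7 has covered 65% of the way to its product bond order at the transition state, and C5-O7 has covered 60% of the way to its product bond order. For the ring closure, C9-O1 has covered 22% of the way to its product bond order. As to the sequence, along the path C9-O7 changes before C9-O1, and along the path C9-O1 lags behind C5-O7. The carbonyl bond keeps a C5-O1 bond order of 1.40 at the transition state. The oxygen O1 carries -0.37 e on O1 at the reactant end of the path and -0.55 e on O1 at the transition state. Over the whole set, on average the three forming and breaking bonds stand at 49% of their change in bond order. On where the saddle point lies, the blind forecast that the transition state would be central holds: the saddle point is central.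

How high is the climb? The convention: energies are given in electronic energy at ωB97M-V/def2-TZVP//B3LYP-D3(BJ)/def2-SVP in the gas phase, unless something else is named, and a barrier is counted from the minimum at the reactant end of the path. The step ends with a reaction energy in electronic energy between the minima at the two ends of the path at ωB97M-V/def2-TZVP//B3LYP-D3(BJ)/def2-SVP in the gas phase that comes to -17.1 kcal/mol. The geometry level itself yields a 62.9 kcal/mol barrier in electronic energy above the minimum at the reactant end of the path at B3LYP-D3(BJ)/def2-SVP in the gas phase. A second functional returns a 64.5 kcal/mol barrier in electronic energy above the minimum at the reactant end of the path at M06-2X/def2-TZVP//B3LYP-D3(BJ)/def2-SVP in the gas phase. The reference value is a 61.1 kcal/mol barrier in electronic energy above the minimum at the reactant end of the path at ωB97M-V/def2-TZVP//B3LYP-D3(BJ)/def2-SVP in the gas phase. Against that value, the blind forecast of 38.0 kcal/mol for the barrier in electronic energy above the minimum at the reactant end of the path at ωB97M-V/def2-TZVP//B3LYP-D3(BJ)/def2-SVP in the gas phase was 23.1 kcal/mol too low.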